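Here is the problem as it is set. We have `N[C:6](O)=[CH2:4].C=[CH:2][NH2:1]>>N[CH:6](O)[CH3:4].C=[C:2]=[NH:1]`, in which `C=[CH:2][NH2:1]` hands two hydrogens to `[CH2:4]=[C:6](N)O`. How high is the barrier, and which of the two forming bonds, C6-H1 or C4-H2, is further along at the transition state? The convention for the answer: unless something else is named, an energy here is an electronic energy at B3LYP-D3/TZVP in the gas phase, and a barrier is counted from the separate reactants, each as the data set optimised it on its own. The energies are the RGD1 data set's own, at B3LYP-D3/TZVP; the set assigned the saddle point to this reaction with a trained classifier and reports no path followed from it at a DFT level; bond orders and charges are ours, at B3LYP-D3(BJ)/def2-SVP on the data set's geometries.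

Let us read the structures. In the reactant `C=[CH:2][NH2:1]`, H2 sits on C2 and H1 sits on N1, and N1 and C2 are bonded to each other. In the reactant `N[C:6](O)=[CH2:4]`, C6 carries the amino and the hydroxyl group and is double-bonded to the methylene carbon C4. In the products, the former H1 stands on C6 and the former H2 stands on C4. We write the changes on the board: C2-H2 breaks, N1-H1 breaks, C4-H2 forms, C6-H1 forms. C6-C4 drops to a single bond, and N1-C2 rises to a double bond. Counting round N1, H1, C6, C4, H2, C2 gives a ring of six atoms, so both hydrogens sit between the two molecules in one picture.

What would one say with no computer at hand? The forecaster reasoned that the cost of making the cumulated product should dominate the barrier. It reasoned that the amino and hydroxyl groups on C6 could do little against that cost, and it therefore expected a high barrier. The forecaster expected the products to lie above the reactants, so that the breaking bonds should be long at the transition state. The forecaster thought that N1-H1 should be stretched less than C2-H2, since it held that nitrogen could take up developing charge. It also reasoned that C2 would have to rehybridise toward the cumulene.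

Now the energies. For the climb the calculation gives a barrier of 59.7 kcal/mol in electronic energy at B3LYP-D3/TZVP in the gas phase (above the separate reactants, each as the data set optimised it on its own). On that height, the blind forecast of 49.0 kcal/mol for the barrier in electronic energy at B3LYP-D3/TZVP in the gas phase (above the separate reactants, each as the data set optimised it on its own) came out 10.7 kcal/mol too low. For the balance of the two sides the calculation gives a reaction energy of 5.6 kcal/mol in electronic energy at B3LYP-D3/TZVP in the gas phase (between the molecules of the two sides, each as the data set optimised it on its own). For the way back it gives a 54.1 kcal/mol reverse barrier in electronic energy at B3LYP-D3/TZVP in the gas phase (above the separate products, each as the data set optimised it on its own).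

Next we ask where the two hydrogens sit in the ring. The calculated saddle point has C4-H2 at 1.37 Å and C6-H1 at 1.33 Å and C2-H2 at 1.32 Å and N1-H1 at 1.32 Å at the transition state. For the bond from carbon, the forecast of 1.48 Å for C2-H2 came out 0.16 Å too long. For the bond from nitrogen, the forecast of 1.32 Å for N1-H1 came out exactly right, which counts as a hit.

Lengths of bonds to different atoms are awkward to set side by side, and we turn to bond orders. A word on what these are: the bond orders are of Wiberg's kind, in the IAO basis and the charges are IAO charges, at B3LYP-D3(BJ)/def2-SVP on the data set's geometries. For the two forming bonds, the bond order of C4-H2 at the transition state, 0.46, and that of C6-H1, 0.47, are about the same. As shares of each bond's own change, C4-H2 has made 48% of its change in bond order at the transition state, and C6-H1 has made 50% of its change in bond order. For the whole ring, the four forming and breaking bonds have made 49% of their change in bond order on average, and the saddle point is central. The two bonds of the skeleton remain on our board: the calculation gives a bond order of 1.45 for N1-C2 at the transition state and a bond order of 1.27 for C6-C4.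

The answer: a barrier of 59.7 kcal/mol in electronic energy at B3LYP-D3/TZVP in the gas phase (above the separate reactants, each as the data set optimised it on its own); C6-H1 and C4-H2 equally far along at the transition state.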